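The forecaster thought at once of the boron bound through the carbonyl oxygen, with that oxygen under a formal positive charge. The step as drawn is `CC(C)(c1ccc([N+](=O)[O-])cc1)[CH:3]=[O+:4][BH3-:8]>>CC(C)(c1ccc([N+](=O)[O-])cc1)[CH2:3][O:4][BH2:8]`. As drawn, from left to right, this step is a hydride shift from boron to carbon in the Lewis adduct of a borane and a carbonyl compound. In the reactant, B8 carries H8 and two further hydrogens, and it is joined to O4, which is double-bonded to C3. Besides O4, C3 carries one hydrogen of its own and a quaternary carbon. That carbon bears two methyl groups and a benzene ring with a nitro group in the para position. On the way to the product, H8-C3 forms, B8-H8 breaks, and C3-O4 drops to a single bond. Neither O4 nor B8 carries a formal charge in the product, where O4 links C3 to B8.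

From this drawing the forecaster reasoned that C3 would be strongly electrophilic. The forecaster pictured the hydride on boron swinging over to C3, while the boron-oxygen bond would survive and tighten into that of the product. It argued that the transfer would carry no bimolecular entropy cost, since it would stay within one molecule. The main price was expected to lie in bending the B8-H8 bond toward the carbonyl carbon. The nitro-bearing aryl group should make C3 more cationic and more eager to accept hydride, though the quaternary carbon was thought to insulate the ring from direct conjugation with C3. The forecaster judged that the two methyl groups near C3 would matter little to the transfer of so small a group. The forecaster reasoned that the step would be strongly exergonic, trading a carbon-oxygen double bond and a dative boron-oxygen bond for a carbon-hydrogen bond and a covalent boron-oxygen bond. It concluded that the transition state should look more like the reactant than the product, and so should come early. At that point the B8-H8 bond was expected to be moderately stretched, and H8-C3 should still be long. It guessed a figure for the barrier and one length for each of these two bonds.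

The calculation can now be taken in the same order: the energy of the climb, then the saddle point itself. For the energies that come next, barriers are counted from the reactant at its lowest located minimum; unless something else is named they are given in free energy (harmonic, 1 atm), in the gas phase, at ωB97M-V/def2-TZVP//B3LYP-D3(BJ)/def2-SVP. The calculation gives a 12.8 kcal/mol barrier in free energy (harmonic, 1 atm) above the reactant at its lowest located minimum at ωB97M-V/def2-TZVP//B3LYP-D3(BJ)/def2-SVP in the gas phase. The blind forecast of 13.0 kcal/mol for the barrier in free energy (harmonic, 1 atm) above the reactant at its lowest located minimum at ωB97M-V/def2-TZVP//B3LYP-D3(BJ)/def2-SVP in the gas phase came out 0.2 kcal/mol too high, which counts as a hit. The path has a single stage. On the overall balance of the step, the computed figure is a reaction energy in free energy (harmonic, 1 atm) between the separate, relaxed molecules of the two sides at ωB97M-V/def2-TZVP//B3LYP-D3(BJ)/def2-SVP in the gas phase that comes to -36.5 kcal/mol.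

The geometry of the saddle point comes next, beginning at the carbon that receives the hydrogen. The product end of the path has an H8-C3 distance of 1.10 Å at the product end of the path, and the optimised saddle point has an H8-C3 distance of 2.10 Å at the transition state. The forecast of 1.42 Å for H8-C3 came out 0.68 Å too short. On the boron side, the reactant has a B8-H8 distance of 1.22 Å at the reactant end of the path, and the saddle point has a B8-H8 distance of 1.24 Å at the transition state. The forecast of 1.38 Å for B8-H8 came out 0.14 Å too long. The motion across this point comes with a single imaginary frequency of 240i cm-1. H8-C3 makes up 99% of the stretching of the two forming and breaking bonds in the imaginary mode, and B8-H8 makes up 1% of the stretching of the two forming and breaking bonds in the imaginary mode.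

Two further measures describe the same structure, and here charges are IAO charges and bond orders are Wiberg bond orders in the IAO basis, at B3LYP-D3(BJ)/def2-SVP. The saddle point carries a bond order of 0.06 for H8-C3 at the transition state and a bond order of 0.88 for B8-H8. The two bonds to the oxygen carry a bond order of 1.53 for C3-O4 and a bond order of 0.53 for B8-O4. Boron has a charge of -0.25 e on B8 at the reactant end of the path and a charge of -0.19 e on B8 at the transition state. The migrating atom has a charge of -0.02 e on H8 at the reactant end of the path and a charge of -0.03 e on H8 at the transition state.

How far have the two bonds come at this point? H8-C3 has made 4% of its change in bond order, and B8-H8 has made 9% of its change in bond order. The two forming and breaking bonds have made 6% of their change in bond order on average. The blind forecast that the transition state would be early holds: the transition state is early.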